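The reactant end of the path holds two molecules, each with its bonds as drawn. The first is the azide `Fc1c(F)c(F)c([N:5]=[N+:9]=[N-:4])c(F)c1F`: a chain of three nitrogen atoms, N5, N9 and N4, tied through N5 to a benzene ring that carries five fluorine atoms. N9 bears the formal positive charge and N4 the formal negative charge. The second is the alkene `C/[CH:2]=[CH:1]/C=O`: the double bond C1-C2 carries an aldehyde group on C1 and a methyl group on C2. The reaction as drawn links the two: `Fc1c(F)c(F)c([N:5]=[N+:9]=[N-:4])c(F)c1F.C/[CH:2]=[CH:1]/C=O>>C[C@@H:2]1[N:4]=[N:9][N:5](c2c(F)c(F)c(F)c(F)c2F)[C@H:1]1C=O`. The step drawn here, read from left to right, is a 1,3-dipolar cycloaddition of an azide to an alkene.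

Two bonds form, N5-C1 and N4-C2, and they tie both ends of the nitrogen chain to the two alkene carbons. C1, C2, N4, N9 and N5 make up a five-membered ring in the drawn product, with the fluorinated ring on N5, the aldehyde group on C1 and the methyl group on C2. In that drawing C1-C2 drops to a single bond and N5-N9 drops to a single bond, and the formal charges on N9 and N4 are gone. N4 and N9 are joined there by a double bond.

Two conventions are needed to follow these atoms along the path. Bond orders are Wiberg bond orders in the IAO basis and charges are IAO charges. The level is B3LYP-D3(BJ)/def2-SVP in the gas phase, the energies are given in electronic energy and a barrier is counted from the complex of the two partners, unless something else is named. The pairs to look at are N5 with C1 and N4 with C2: once 4% of the stretch of the path in which the bonds change lies behind, the electronic energy at B3LYP-D3(BJ)/def2-SVP in the gas phase has come to 10.4 kcal/mol above the complex of the two partners; N5-C1 measures 2.53 Å (bond order 0.05), N4-C2 measures 2.53 Å (0.07).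

Where on the path does the transition state lie? The transition state comes at 46% of the stretch of the path in which the bonds change. How high does it stand? The calculation arrives at a barrier that comes to 20.7 kcal/mol above the complex of the two partners, in electronic energy at B3LYP-D3(BJ)/def2-SVP in the gas phase. Beside that value stands a barrier that comes to 24.5 kcal/mol above the complex of the two partners, in electronic energy at ωB97M-V/def2-TZVP//B3LYP-D3(BJ)/def2-SVP in the gas phase. In the computed transition state the reacting atoms form a ring of five atoms, and the arrangement is s-trans: the oxygen of the non-reacting carbonyl group on C1 lies on the side of its bond to C1 away from the double bond C1-C2. How far have the two forming bonds changed at the transition state? At the transition state the two forming bonds stand, on average, at 38% of their change in bond order; under 40% counts as early and over 60% as late, so it is early; the per cent of the stretch measures something else, the place on the way. Along the path the bonds change in one stage.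

The same two pairs, N5 with C1 and N4 with C2, come up once again: once 97% of the stretch of the path in which the bonds change lies behind, the electronic energy at B3LYP-D3(BJ)/def2-SVP in the gas phase has come to 4.0 kcal/mol below the complex of the two partners; N5-C1 measures 1.60 Å (bond order 0.86), N4-C2 measures 1.51 Å (0.95). The point at 97% of that stretch is not the path's end: its energy stands 8.4 kcal/mol above the minimum at the product end of the path. The step has a reaction energy of -12.4 kcal/mol between the minima at the two ends of the path, in electronic energy at B3LYP-D3(BJ)/def2-SVP in the gas phase.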